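How far does the barrier of this step depend on the level of theory I pick?

In `C/[N:8]=[N+:3](\C)[N-:1]c1cccc(F)c1.Cl[C:4]#[CH:2]>>C[N:8]1[N:3](C)[N:1](c2cccc(F)c2)[CH:2]=[C:4]1Cl`, two new bonds have to be made, N8-C4 and N1-C2, and the drawing shows no bond that breaks outright. Now look at what each end brings. N8 carries a methyl group and is drawn double-bonded to N3, which carries the other methyl group and the formal positive charge. N1 carries the formal negative charge and the fluorinated benzene ring. In the product, N8-N3 drops to a single bond. On the alkyne, C4 bears the chlorine and C2 the hydrogen, and C4-C2 is drawn triple on the left and double on the right. The product holds a five-membered ring of N8, N3, N1, C2 and C4.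

As drawn, from left to right, this step is a 1,3-dipolar cycloaddition of an azimine to an alkyne.

At the saddle point the reacting atoms form a ring of five atoms. That saddle point and the minima on both sides were optimised at B3LYP-D3(BJ)/def2-SVP, and every other level is a single point on those geometries. What does another basis set on the same functional do to the barrier? What does another functional do? And what becomes of the reaction energy?

What follows is electronic energy at B3LYP-D3(BJ)/def2-SVP in the gas phase wherever nothing else is named, with each barrier counted from the separated molecules.

Start with the two other basis sets on the functional of the geometry's level. For the first of them, in electronic energy in the gas phase, the change from B3LYP-D3(BJ)/def2-SVP to B3LYP-D3(BJ)/6-31G(d)//B3LYP-D3(BJ)/def2-SVP moves the barrier, counted from the separated molecules, by 0.6 kcal/mol, which counts as about the same. For the second, in electronic energy in the gas phase, the change from B3LYP-D3(BJ)/def2-SVP to B3LYP-D3(BJ)/def2-TZVP//B3LYP-D3(BJ)/def2-SVP raises the barrier, counted from the separated molecules, by 4.5 kcal/mol. Now turn to the two levels with another functional. With the first, in electronic energy in the gas phase, the change from B3LYP-D3(BJ)/def2-SVP to M06-2X/def2-TZVP//B3LYP-D3(BJ)/def2-SVP raises the barrier, counted from the separated molecules, by 6.0 kcal/mol. With the second, in electronic energy in the gas phase, the change from B3LYP-D3(BJ)/def2-SVP to ωB97X-D/def2-TZVP//B3LYP-D3(BJ)/def2-SVP raises the barrier, counted from the separated molecules, by 7.7 kcal/mol.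

Those are the shifts, and the barriers themselves come next, in the same order of levels behind the geometry's own. With the saddle point and the minima on both sides kept as optimised at B3LYP-D3(BJ)/def2-SVP, the barrier in electronic energy above the separated molecules in the gas phase comes to 7.5 kcal/mol at B3LYP-D3(BJ)/def2-SVP, 6.9 kcal/mol at B3LYP-D3(BJ)/6-31G(d), 12.0 kcal/mol at B3LYP-D3(BJ)/def2-TZVP, 13.5 kcal/mol at M06-2X/def2-TZVP and 15.2 kcal/mol at ωB97X-D/def2-TZVP.

The last question concerns the energy between the two sides, again level by level in that order. The calculation gives the step a -71.9 kcal/mol reaction energy in electronic energy between the separate, relaxed molecules of the two sides at B3LYP-D3(BJ)/def2-SVP in the gas phase. Next comes a -71.5 kcal/mol reaction energy in electronic energy between the separate, relaxed molecules of the two sides at B3LYP-D3(BJ)/6-31G(d)//B3LYP-D3(BJ)/def2-SVP in the gas phase. The second basis set brings a -62.6 kcal/mol reaction energy in electronic energy between the separate, relaxed molecules of the two sides at B3LYP-D3(BJ)/def2-TZVP//B3LYP-D3(BJ)/def2-SVP in the gas phase. With the first of the other functionals, the step has a -68.2 kcal/mol reaction energy in electronic energy between the separate, relaxed molecules of the two sides at M06-2X/def2-TZVP//B3LYP-D3(BJ)/def2-SVP in the gas phase. The final level gives a -69.4 kcal/mol reaction energy in electronic energy between the separate, relaxed molecules of the two sides at ωB97X-D/def2-TZVP//B3LYP-D3(BJ)/def2-SVP in the gas phase.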